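In the starting material `C/[N:5]=[C:4](/C)[C@@:8](C)(O)[NH:9]C`, C8 carries a methyl group, a hydroxyl group and the methylamino nitrogen N9, and it is joined to C4. C4 carries a methyl group and is double-bonded to N5, and N5 carries a methyl group of its own. The step as drawn is `C/[N:5]=[C:4](/C)[C@@:8](C)(O)[NH:9]C>>C[N:5]1[C@:4](C)([NH:9]C)[C@:8]1(C)O`. The product holds a three-membered ring of one nitrogen and two carbons, with the methylamino group on one ring carbon and the hydroxyl group on the other. Read from the drawing, N9-C4 forms, C8-N5 forms, C8-N9 breaks and C4-N5 drops to a single bond.

The forecaster reasoned that C8-N9 would loosen first, because the hydroxyl group on C8 could push electrons into C8 as that bond stretched. It reasoned that N9 should then swing across to the adjacent C4 in a short shift. The forecaster expected the closure of N5 onto C8 to finish last, because the imine would have to pyramidalize and the ring would have to compress. The forecaster concluded that C8-N9 should change before C8-N5, with the transition state near the middle of the path. It also expected a descent in two stages, with N9 largely moved to C4 before N5 would close the ring. The forecaster reasoned that charge separation, the loss of the imine π bond and the new small ring would all add to the barrier, and that the hydroxyl and amino groups would offset part of that cost.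

Now to the calculation. Unless something else is named, an energy here is an electronic energy at B3LYP-D3(BJ)/def2-SVP in the gas phase, and a barrier is counted from the minimum at the reactant end of the path. Bond orders are Wiberg bond orders in the IAO basis.

Where does the transition state lie? The transition state lies at 38% of the stretch of the path in which the bonds change. The three bonds to watch there are N9-C4, C8-N5 and C8-N9, and at 38% of the stretch of the path in which the bonds change the electronic energy at B3LYP-D3(BJ)/def2-SVP in the gas phase is 75.6 kcal/mol above the minimum at the reactant end of the path, with N9-C4 at 1.59 Å (bond order 0.72), C8-N5 at 2.50 Å (0.17), C8-N9 at 2.07 Å (0.36). How far have the bond changes come at this saddle point? The blind forecast that the transition state would be central holds: judged by how far the bond changes have come at the transition state, 49% on average (under 40% early, over 60% late), the transition state is central; the per cent of the stretch says where it lies on the way, which is another measure. N9-C4 is further along than C8-N5 at the transition state, and C8-N9 is further along than C8-N5 at the transition state.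

Do the three bonds change in step, or one after the other? C8-N9 is half changed at 31% of the stretch of the path in which the bonds change, and C8-N5 is half changed at 61% of that stretch. N9-C4 is half changed at 30% of that stretch. Along the path C8-N5 lags behind N9-C4. For the two bonds at C8, the blind forecast that C8-N9 would change before C8-N5 along the path holds: along the path C8-N9 changes before C8-N5. As for the shape of the whole path, the forecast that the path would run in two stages does not hold: the path runs in one stage.

Then comes the ring bond C8-N5, and at 99% of the stretch of the path in which the bonds change the electronic energy at B3LYP-D3(BJ)/def2-SVP in the gas phase is 38.3 kcal/mol above the minimum at the reactant end of the path, with N9-C4 at 1.42 Å (bond order 1.04), C8-N5 at 1.68 Å (0.83), C8-N9 at 2.48 Å (0.03). At 99% of that stretch the path is not yet at its end: the energy there lies 27.8 kcal/mol above the minimum at the product end of the path. The step comes out with a 10.5 kcal/mol reaction energy in electronic energy between the minima at the two ends of the path at B3LYP-D3(BJ)/def2-SVP in the gas phase.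

How high is the barrier? The calculation gives a 78.2 kcal/mol barrier in electronic energy above the minimum at the reactant end of the path at ωB97M-V/def2-TZVP//B3LYP-D3(BJ)/def2-SVP in the gas phase. Beside that number stands a 75.6 kcal/mol barrier in electronic energy above the minimum at the reactant end of the path at B3LYP-D3(BJ)/def2-SVP in the gas phase. The blind forecast of 38.0 kcal/mol for the barrier in electronic energy above the minimum at the reactant end of the path at B3LYP-D3(BJ)/def2-SVP in the gas phase was 37.6 kcal/mol too low.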